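`Cl/[CH:2]=[CH:3]/[CH:9]=[CH2:4].Fc1cccc(C[CH:1]=[O:8])c1`

Notes to self on one change: the group on C2 of the diene. The chloro member has the diene `C=C/C=C/Cl`, the methyl member has the diene `C=C/C=C/C`, and both take the aldehyde `[O:8]=[CH:1]Cc1cccc(F)c1`, whose carbonyl carbon C1 carries the fluorobenzyl group and whose oxygen is O8. The chloro reaction as drawn is `Cl/[CH:2]=[CH:3]/[CH:9]=[CH2:4].Fc1cccc(C[CH:1]=[O:8])c1>>Fc1cccc(C[C@H:1]2[CH2:4][CH:9]=[CH:3][C@H:2](Cl)[O:8]2)c1`, and the methyl one is `C/[CH:2]=[CH:3]/[CH:9]=[CH2:4].Fc1cccc(C[CH:1]=[O:8])c1>>C[C@H:2]1[CH:3]=[CH:9][CH2:4][C@H:1](Cc2cccc(F)c2)[O:8]1`. Reading the labels: C2 is one end of the diene and holds the varied group, while C4, the other end, is a bare methylene end. Two bonds form, C4-C1 and C2-O8, so the varied group sits directly on an atom that gains a bond. C9-C3 rises to a double bond. C4-C9 and C3-C2 each drop to a single bond, and C1-O8 drops to a single bond too. The new ring has six atoms.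

Open questions: how high is the barrier with each group on C2? What happens at the bond that C2 makes? Where does each step end?

Energy convention for these notes: unless something else is named, an energy here is an electronic energy at ωB97M-V/def2-TZVP on geometries from B3LYP-D3(BJ)/def2-SVP in the gas phase and a barrier is counted from the separated molecules. Swapping the group on C2 has this effect: going from the methyl member to the chloro member raises the barrier in electronic energy above the separated molecules at ωB97M-V/def2-TZVP//B3LYP-D3(BJ)/def2-SVP in the gas phase by 1.9 kcal/mol, from 21.2 kcal/mol to 23.1 kcal/mol.

Now the transition states. In each member the reacting atoms form a ring of six atoms, exo. The varied group stands on C2. The bond to ask about next is C2-O8, then C4-C1. Convention for progress: by bond order is meant the Wiberg bond order in the IAO basis, at B3LYP-D3(BJ)/def2-SVP. How long are these two bonds, and how far have they come? For both bonds, the two members are about the same in the C4-C1 distance, the C2-O8 distance and the mean share of their change in bond order that the two forming bonds have made, all at the transition state. Inside the chloro member, C4-C1 is further along than C2-O8 at the transition state of the chloro member.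

How evenly do the two bonds change? Here the synchronicity at the transition state of the chloro member, 0.76, is smaller than that at the transition state of the methyl member, 0.82. On the position along the path, the transition state is central in both members.

Where does each step end? The chloro product is `Fc1cccc(C[C@H:1]2[CH2:4][CH:9]=[CH:3][C@H:2](Cl)[O:8]2)c1`, with the chloro group on C2 next to the ring oxygen O8, and the methyl product is `C[C@H]1C=CC[C@H](Cc2cccc(F)c2)O1`. For these two ring closures, the reaction energy in electronic energy between the separate, relaxed molecules of the two sides at ωB97M-V/def2-TZVP//B3LYP-D3(BJ)/def2-SVP in the gas phase for the chloro member, -33.5 kcal/mol, is lower than that for the methyl member, -29.1 kcal/mol.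

Worth setting beside the barrier gap from above: the barrier in electronic energy above the separated molecules at B3LYP-D3(BJ)/def2-SVP in the gas phase for the chloro member, 17.1 kcal/mol, is higher than that for the methyl member, 15.3 kcal/mol.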